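Notes to self, starting from what sits where in `CC(=O)/[CH:6]=[N+:9](/C)[O-:7].[CH:5]#[CH:4]>>CC(=O)[C@@H:6]1[N:9](C)[O:7][CH:4]=[CH:5]1`. C6 carries an acetyl group and one hydrogen and is double-bonded to N9. N9 carries a methyl group and the formal positive charge, and O7 on N9 carries the formal negative charge. On the other side, C4 and C5 carry one hydrogen each and share a triple bond.

The step drawn here, read from left to right, is a 1,3-dipolar cycloaddition of a nitrone to an alkyne.

Two bonds form, C6-C5 and O7-C4. C6-N9 drops to a single bond, and C5-C4 goes from triple to double as drawn. The product ring has five atoms: C6, C5, C4, O7 and N9. The transition state of this path is the s-trans form, with the carbonyl oxygen on the side of its bond to C6 away from the double bond C6-N9.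

The forecaster reasoned that the acetyl group would lower the dipole's unoccupied orbital and make the nitrone a better electrophile. It reasoned that acetylene would lack the polarization needed to narrow the frontier orbital gap. The forecaster pictured two pi bonds giving way to two sigma bonds early on the path. For the whole step, the forecaster reasoned that trading pi bonds for sigma bonds should release energy. It expected more release than with an alkene. It thought the double bond of the product would be stabilized by conjugation with the ring oxygen and nitrogen, but it was mistaken about the nitrogen, which is bonded to neither carbon of that double bond.

Now the numbers: here the level is ωB97M-V/def2-TZVP//B3LYP-D3(BJ)/def2-SVP in the gas phase, energies are told in electronic energy and a barrier is measured from the separated molecules, save where something else is named. Up to the saddle point the calculation finds a barrier that comes to 12.0 kcal/mol above the separated molecules, in electronic energy at ωB97M-V/def2-TZVP//B3LYP-D3(BJ)/def2-SVP in the gas phase. The blind forecast of 14.0 kcal/mol for the barrier in electronic energy above the separated molecules at ωB97M-V/def2-TZVP//B3LYP-D3(BJ)/def2-SVP in the gas phase lies 2.0 kcal/mol over the calculated value and counts as a hit.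

Next, the other kinds of energy for this same saddle point. Zero-point energy is the vibrational energy a molecule keeps even in its lowest vibrational state. With that term included, the step has a barrier that comes to 13.0 kcal/mol above the separated molecules, in electronic energy with zero-point energy at ωB97M-V/def2-TZVP//B3LYP-D3(BJ)/def2-SVP in the gas phase. Enthalpy brings a barrier that comes to 12.1 kcal/mol above the separated molecules, in enthalpy at ωB97M-V/def2-TZVP//B3LYP-D3(BJ)/def2-SVP in the gas phase. Free energy shows a barrier that comes to 23.4 kcal/mol above the separated molecules, in free energy (harmonic, 1 atm) at ωB97M-V/def2-TZVP//B3LYP-D3(BJ)/def2-SVP in the gas phase. The Grimme treatment of the low modes gives a barrier that comes to 23.4 kcal/mol above the separated molecules, in free energy (low modes after Grimme, 1 atm) at ωB97M-V/def2-TZVP//B3LYP-D3(BJ)/def2-SVP in the gas phase. The standard state comes next, with a barrier that comes to 21.5 kcal/mol above the separated molecules, in free energy (harmonic, 1 M) at ωB97M-V/def2-TZVP//B3LYP-D3(BJ)/def2-SVP in the gas phase and then a barrier that comes to 21.5 kcal/mol above the separated molecules, in free energy (low modes after Grimme, 1 M) at ωB97M-V/def2-TZVP//B3LYP-D3(BJ)/def2-SVP in the gas phase.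

Now where the step leads. The path ends at a reaction energy that comes to -46.0 kcal/mol between the minima at the two ends of the path, in electronic energy at ωB97M-V/def2-TZVP//B3LYP-D3(BJ)/def2-SVP in the gas phase. Its two ends also show a reaction energy that comes to -42.5 kcal/mol between the minima at the two ends of the path, in electronic energy at B3LYP-D3(BJ)/def2-SVP in the gas phase. The two sides show a reaction energy that comes to -50.4 kcal/mol between the separate, relaxed molecules of the two sides, in electronic energy at ωB97M-V/def2-TZVP//B3LYP-D3(BJ)/def2-SVP in the gas phase. For the energy of the whole step, the blind forecast of -36.0 kcal/mol for the reaction energy in electronic energy between the separate, relaxed molecules of the two sides at ωB97M-V/def2-TZVP//B3LYP-D3(BJ)/def2-SVP in the gas phase lies 14.4 kcal/mol over the calculated value.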